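Which bonds have to be made and broken here, and between which atoms? Take the reaction as drawn: `CS[C:7](=[S:1])[O:8][CH2:2][CH2:4]CCl>>CS[C:7]([SH:1])=[O:8].ClC[CH:4]=[CH2:2]`. The step drawn here, read from left to right, is a Chugaev elimination.

Start with the one molecule on the left, `CS[C:7](=[S:1])[O:8][CH2:2][CH2:4]CCl`. What is it built from? C7 is the central carbon: it carries a methylthio group, a double bond to S1 and a single bond to O8. O8 in turn carries a straight three-carbon chain, which runs from C2 through C4 to a chloromethyl end. C2 bears two hydrogens. C4 bears two hydrogens as well, and one of them is the named H4.

How many atoms take part? You need six: H4, C4, C2, O8, C7 and S1. The chlorine, the chloromethyl carbon and the methylthio group carry no reacting label, and none of their bonds is on your list.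

What breaks? Two bonds, H4-C4 and C2-O8. What forms? One bond, H4-S1. At the saddle point the reacting atoms form a ring of six atoms, and you can walk round it: H4, S1, C7, O8, C2, C4 and back to H4.

Three other bonds change their order, and you read these off the right-hand side, where there are two molecules. In `CS[C:7](=[O:8])[SH:1]`, O8-C7 rises to a double bond, C7-S1 drops to a single bond, and S1 now bears the former H4, while C7 still carries the methylthio group. In `[CH2:2]=[CH:4]CCl`, C4-C2 rises to a double bond. C2 is now a methylene end, and C4 bears one hydrogen and the chloromethyl group.

B3LYP-D3(BJ)/def2-SVP for energies, geometries and harmonic frequencies alike, an ideal gas at 298.15 K and 1 atm; in this class one molecule passes through the saddle point, and barriers count from the reactant at its lowest located minimum. A Gibbs free energy of activation adds to the electronic barrier the changes in zero-point energy, thermal enthalpy and, times minus the temperature, entropy. In electronic energy 40.8 kcal/mol, in free energy 34.8 kcal/mol: this reaction's correction comes to -6.0 kcal/mol. One molecule keeps its translation and nearly all its rotation: the entropy term alone comes to -1.0 kcal/mol. 109 reactions counted for the class: a median correction of -4.8 kcal/mol, four in five between -5.9 kcal/mol and -3.2 kcal/mol; here it lies under that range. A margin of 1.6 kcal/mol around the electronic barrier less 4.8 kcal/mol took in at least four in five of these reactions: keep it for a further reaction. 40.8 kcal/mol less 4.8 kcal/mol leaves 36.0 kcal/mol; computed: 34.8 kcal/mol; the gap, 1.2 kcal/mol, lies inside the margin; the margin is the longer of that range's two sides from the median, so a reaction beyond the end nearer the median can still lie inside it.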